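How high is the barrier when this ether rearranges, and how far does that barrier differ from one calculation to another?

Start with the ring of atoms in which the bonds change at the saddle point, and read its members off the reaction as drawn: `c1ccc(C[C@H:7]([C:1]#[CH:9])[O:8][CH:4]=[CH2:2])cc1>>c1ccc(C[CH:7]=[C:1]=[CH:9][CH2:2][CH:4]=[O:8])cc1`. Six atoms make up that ring at the transition state: C2, C4, O8, C7, C1 and C9.

To find them in the reactant, walk along the chain. C2 is the methylene end of the carbon-carbon double bond, and C4 is the other carbon of that double bond, the one bonded to O8. O8 is the ether oxygen and links C4 to C7. C7 is the stereocentre: it bears one hydrogen, the benzyl group and C1. C1 is triple bonded to C9, and C9 is the terminal alkyne carbon with its hydrogen. So C2 and C9 are the two ends of a chain of six atoms. The benzyl group stands on C7 on both sides of the arrow.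

Now the changes. C2-C9 forms and joins the two ends of the chain. O8-C7 breaks and parts the chain at its oxygen. One bond forms, one breaks, and the other four bonds along the chain change their order.

Read the product from the oxygen. O8 ends up as the oxygen of an aldehyde at C4, and C4 keeps its hydrogen. C2 is now a methylene group between C4 and C9. C7, C1 and C9 make up an allene, with two double bonds meeting at C1. C7 and C9 each keep their hydrogen, so no hydrogen moves in this rearrangement.

What remains is the height of the pass between these two structures.

No structure was relaxed in a solvent: each number there rests on single points at the gas-phase geometries and is set against the gas phase; energies are electronic, at B3LYP-D3(BJ)/def2-SVP, the barrier counted from the minimum at the reactant end of the path; 0.5 kcal/mol or less counts as about the same. The calculation gives this rearrangement a barrier of 24.5 kcal/mol in the gas phase. For acetonitrile, the conductor-like model raises the barrier by 0.2 kcal/mol; SMD lowers it by 0.1 kcal/mol: both count as about the same as in the gas phase. For toluene, the conductor-like model raises the barrier by 0.1 kcal/mol; SMD lowers it by 0.5 kcal/mol: both count as about the same as in the gas phase. Acetonitrile and toluene leave the barrier about where the other does, 0.1 kcal/mol apart, both in the conductor-like model. By charge is meant the IAO charge. The labelled atoms are the carbons C1, C2, C4, C7 and C9 and the oxygen O8 of the chain as drawn: C2-C9 forms, O8-C7 breaks, C4-O8 rises to a double bond, C2-C4 drops to a single bond, C7-C1 rises to a double bond and C1-C9 drops to a double bond. At the transition state the labelled atoms bear about as much charge, signs aside, as at the reactant end of the path. In every 100 steps computed alike whose labelled atoms bear about as much charge, signs aside, at the transition state, acetonitrile in the conductor-like model lowers the barrier in 51, raises it in 16 and leaves it about the same in 33: this step belongs to the 33 with about the same barrier; in SMD acetonitrile leaves this step's barrier about the same.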